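Notes to self, reading `c1ccc(C[C:2](=[O:7])[N-:8][N+:5]#[C:4]c2ccccc2)cc1>>c1ccc(C[c:2]2[o:7][c:4](-c3ccccc3)[n:5][n:8]2)cc1` from the groups inward: a benzyl group sits on the carbonyl carbon C2, and a phenyl group sits directly on C4. As drawn, from left to right, this step is a ring closure of an N-acyl nitrile imine to a 1,3,4-oxadiazole.

The reactant carries all the reacting atoms in one open chain of five: O7, C2, N8, N5, C4, in that order. O7 is double-bonded to C2. C2 is single-bonded to N8, which holds the formal negative charge. N8 is single-bonded to N5, which holds the formal positive charge. N5 is triple-bonded to C4. The molecule as a whole is neutral. Off the chain, the benzyl group is attached to C2 through its methylene carbon, and neither C2 nor C4 bears a hydrogen.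

Now the changes, read straight off the two drawings. The new bond is C4-O7, and it joins the two ends of the chain. C2-O7 drops to a single bond. N8-C2 rises to a double bond. C4-N5 drops from a triple bond to a double bond. The nitrogen-nitrogen bond is drawn single on both sides. No bond breaks, no atom leaves and no hydrogen moves. The benzyl and phenyl groups stay attached as they were.

New in the product is a five-membered ring of C2, O7, C4, N5 and N8, with the formal charges gone. C2 now bears the benzyl group, O7 and N8, and C4 bears the phenyl group, O7 and N5.

Both barriers are electronic energies in the gas phase, counted from the reactant at its lowest located minimum, on geometries from B3LYP-D3(BJ)/def2-SVP. Between B3LYP-D3(BJ)/def2-SVP and B3LYP-D3(BJ)/def2-TZVP this step's barrier moves by -0.2 kcal/mol: from 6.3 kcal/mol to 6.1 kcal/mol. Of its class 97 steps are computed alike: for them that move has a median of -0.2 kcal/mol, and eight of ten lie between -0.9 kcal/mol and -0.1 kcal/mol: this step lies inside that span. The class's median move, -0.2 kcal/mol, is small: what counts on a next step of this class computed alike is the allowance: the barrier at B3LYP-D3(BJ)/def2-SVP with the median added came within 0.7 kcal/mol of the barrier at B3LYP-D3(BJ)/def2-TZVP in eight of ten or more of these steps. For this step too the sum came within the allowance: 6.1 kcal/mol, 0.0 kcal/mol from its barrier at B3LYP-D3(BJ)/def2-TZVP; with nothing added the two barriers lie 0.2 kcal/mol apart; this step is one of the 97 steps counted.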